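Notes to self, one step only: `C=[C:9](C)[C@H:7](C)[CH2:3][NH:6]N>>C[CH:7]=[CH2:3].C=[C:9](C)[NH:6]N`.

On sight of the structures the forecaster pictured a unimolecular fragmentation in which N6 would swing from C3 onto C9. Reading the drawing: C9 carries a methyl group and a terminal methylene, C7 carries a methyl group and links C9 to C3, C3 is joined to N6, and N6 bears a terminal amino group. Two bonds break, C3-N6 and C7-C9. One bond forms, N6-C9. C7-C3 rises to a double bond. The products are a three-carbon alkene, built from C3, C7 and the methyl group on C7, and a fragment in which N6 sits on C9 with the methylene and the methyl group still in place.

The forecaster expected C3, C7, C9 and N6 to close a four-membered cycle at the transition state. It reasoned that a rearrangement of this kind would be costly because the angles at all four corners would be badly bent. It also reasoned that the two breaking bonds would have to stretch a long way before the new carbon-nitrogen bond gave anything back. The forecaster thought the nitrogen lone pair should help somewhat by pushing onto C9 while C7-C9 was only partly broken. It argued that the terminal amino group would add to the donor ability of N6. The methyl groups on C7 and C9 should stabilise developing radical or cationic character a little. The forecaster judged that C9 would be a poor electrophile in the reactant. It reasoned that the nitrogen attack would gain little until the carbon-carbon bond was well stretched. The forecaster concluded that this balance would give its barrier figure. It guessed one length for the breaking C7-C9 and one for the forming N6-C9. The forecaster expected a roughly synchronous transition state placed centrally between reactant and products.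

Now the calculation, and question one: how high is this step? What follows is electronic energy at ωB97M-V/def2-TZVP on geometries from B3LYP-D3(BJ)/def2-SVP in the gas phase wherever nothing else is named, with each barrier counted from the minimum at the reactant end of the path. The step comes out with a 79.0 kcal/mol barrier in electronic energy above the minimum at the reactant end of the path at ωB97M-V/def2-TZVP//B3LYP-D3(BJ)/def2-SVP in the gas phase. The blind forecast of 58.0 kcal/mol for the barrier in electronic energy above the minimum at the reactant end of the path at ωB97M-V/def2-TZVP//B3LYP-D3(BJ)/def2-SVP in the gas phase was 21.0 kcal/mol too low. The step also carries a reaction energy in electronic energy between the minima at the two ends of the path at ωB97M-V/def2-TZVP//B3LYP-D3(BJ)/def2-SVP in the gas phase that comes to 10.7 kcal/mol.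

Question two is the saddle point and its geometry, one bond at a time. The saddle point has a single imaginary frequency of 509i cm-1. Start with the new carbon-nitrogen bond. The product carries N6-C9 at 1.39 Å at the product end of the path, and the optimised saddle point has N6-C9 at 1.53 Å at the transition state. The forecast of 2.05 Å for N6-C9 was 0.52 Å too long.

On to the carbon-carbon bond that breaks. The reactant has C7-C9 at 1.52 Å at the reactant end of the path, and the saddle point has C7-C9 at 2.18 Å at the transition state. The forecast of 2.15 Å for C7-C9 was 0.03 Å too short, which counts as a hit.

The remaining breaking bond got no guess of its own, so I note it plainly here. The reactant has C3-N6 at 1.45 Å at the reactant end of the path, and the saddle point has C3-N6 at 1.67 Å at the transition state.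

The motion of the saddle point goes in the notes too. C3-N6 makes up 57% of the stretching of the three forming and breaking bonds in the imaginary mode, and C7-C9 makes up 40% of the stretching of the three forming and breaking bonds in the imaginary mode. For the forming bond, N6-C9 makes up 3% of the stretching of the three forming and breaking bonds in the imaginary mode.

Charges and bond orders next. The bond orders are of Wiberg's kind, in the IAO basis and the charges are IAO charges, at B3LYP-D3(BJ)/def2-SVP. On the nitrogen the charges run from -0.31 e on N6 at the reactant end of the path to -0.06 e on N6 at the transition state. On the carbon that keeps its hold on C3 they run from -0.10 e on C7 at the reactant end of the path to -0.33 e on C7 at the transition state. The saddle point has N6-C9 with a bond order of 0.87, C7-C9 with a bond order of 0.34 and C3-N6 with a bond order of 0.68. Beside these stands C7-C3 with a bond order of 1.18.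

Last question: where does the saddle point sit between the two ends of the path? For the sequence, along the path N6-C9 changes before C3-N6, and the path runs in one stage. N6-C9 has made 76% of its change in bond order at the transition state, and C7-C9 has made 66% of its change in bond order. For the remaining bond, C3-N6 has made 33% of its change in bond order. With C3-N6 lagging behind the other two bonds, the transition state is less synchronous than the forecaster expected. On average the three forming and breaking bonds stand at 58% of their change in bond order. The blind forecast that the transition state would be central holds: this is a central transition state.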